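Exam question: for the step below, how high is the barrier, and which numbers can rightly be quoted under that name?

In `Clc1ccc([CH:7]=[N+:8]=[N-:6])cc1.FC(F)C[C:4]#[CH:5]>>FC(F)C[C:4]1=[CH:5][N:6]=[N:8][C@@H:7]1c1ccc(Cl)cc1`, the diazo carbon C7 carries one hydrogen and a benzene ring with chlorine para to it, and C7 is joined to N8, which is joined to the terminal N6. On the other partner, C5 is the terminal alkyne carbon with its hydrogen, and C4 carries a methylene group that bears the difluoromethyl group. Two bonds form, C7-C4 and N6-C5, while C4-C5 drops from a triple to a double bond and C7-N8 drops to a single bond. The product holds a five-membered ring of C4, C5, N6, N8 and C7.

As drawn, from left to right, this step is a 1,3-dipolar cycloaddition of a diazo compound to an alkyne.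

Two things are open. How high is the saddle point in each kind of energy, and from which starting point is it counted?

As the convention for what comes next, unless the sentence names something else, read every energy as electronic energy at ωB97M-V/def2-TZVP on geometries from B3LYP-D3(BJ)/def2-SVP in the gas phase and every barrier as measured from the separated molecules. On that footing the calculation finds a barrier of 15.1 kcal/mol at ωB97M-V/def2-TZVP//B3LYP-D3(BJ)/def2-SVP in the gas phase, in electronic energy, above the separated molecules.

The ladder of energy kinds begins here, and its next rung is a barrier of 16.2 kcal/mol at ωB97M-V/def2-TZVP//B3LYP-D3(BJ)/def2-SVP in the gas phase, in electronic energy with zero-point energy, above the separated molecules. Then comes a barrier of 15.8 kcal/mol at ωB97M-V/def2-TZVP//B3LYP-D3(BJ)/def2-SVP in the gas phase, in enthalpy, above the separated molecules.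

The quantity that enters the rate of a step is the gap between the saddle point and the starting point with all thermal contributions counted, at a stated temperature and standard state.

For this step that quantity is a barrier of 29.3 kcal/mol at ωB97M-V/def2-TZVP//B3LYP-D3(BJ)/def2-SVP in the gas phase, in free energy (harmonic, 1 atm), above the separated molecules. The treatment of the low modes is the next choice, and it brings a barrier of 30.4 kcal/mol at ωB97M-V/def2-TZVP//B3LYP-D3(BJ)/def2-SVP in the gas phase, in free energy (low modes after Grimme, 1 atm), above the separated molecules. The standard state is the last choice, and with harmonic modes it brings a barrier of 27.4 kcal/mol at ωB97M-V/def2-TZVP//B3LYP-D3(BJ)/def2-SVP in the gas phase, in free energy (harmonic, 1 M), above the separated molecules. The same choice with the low modes treated after Grimme brings a barrier of 28.5 kcal/mol at ωB97M-V/def2-TZVP//B3LYP-D3(BJ)/def2-SVP in the gas phase, in free energy (low modes after Grimme, 1 M), above the separated molecules. Going from electronic energy to free energy (harmonic, 1 M) at B3LYP-D3(BJ)/def2-SVP in the gas phase raises the barrier, counted from the separated molecules, by 12.3 kcal/mol.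

All the barriers so far start from the separated molecules. The two partners also form a complex at the reactant end of the path, and this minimum is a starting point of its own. From that zero the calculation reports a barrier of 21.6 kcal/mol at ωB97M-V/def2-TZVP//B3LYP-D3(BJ)/def2-SVP in the gas phase, in electronic energy, above the complex of the two partners. The matching figure for the free energy is a barrier of 24.4 kcal/mol at ωB97M-V/def2-TZVP//B3LYP-D3(BJ)/def2-SVP in the gas phase, in free energy (harmonic, 1 M), above the complex of the two partners. Counted from the complex of the two partners the barrier in electronic energy at B3LYP-D3(BJ)/def2-SVP in the gas phase is 8.7 kcal/mol higher than counted from the separated molecules. Keep basis-set superposition in mind: with a double-zeta basis, partners that sit close use each other's basis functions, so the complex and the saddle point both come out a few kcal/mol too low relative to the separated molecules.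

Where does the step lead? The step has a -43.1 kcal/mol reaction energy at B3LYP-D3(BJ)/def2-SVP in the gas phase, in electronic energy, between the minima at the two ends of the path. The step has a -47.4 kcal/mol reaction energy at ωB97M-V/def2-TZVP//B3LYP-D3(BJ)/def2-SVP in the gas phase, in electronic energy, between the minima at the two ends of the path.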